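Which bonds have to be made and broken in `COC(=O)[N:1]=[N+:6]=[N-:9].C[C:4]#[C:3]C(F)F>>COC(=O)[n:1]1[n:6][n:9][c:4](C)[c:3]1C(F)F`, and what barrier does the calculation give the step?

The step drawn here, read from left to right, is a 1,3-dipolar cycloaddition of an azide to an alkyne.

Two bonds have to be made, N1-C3 and N9-C4. What has to give way lies in two multiple bonds: C3-C4, the triple bond of the alkyne, and N1-N6, the double bond drawn between the substituted and the central nitrogen of the azide. The azide is `COC(=O)[N:1]=[N+:6]=[N-:9]`, a chain of the three nitrogens N1, N6 and N9, with a formal positive charge on N6 and a formal negative charge on N9. N1 carries an ester group, its carbonyl carbon bonded directly to that nitrogen and also bearing a methoxy group. The alkyne is `C[C:4]#[C:3]C(F)F`, where C4 carries a methyl group and C3 a difluoromethyl group. What is new in `COC(=O)[n:1]1[n:6][n:9][c:4](C)[c:3]1C(F)F` is a five-membered ring of N1, N6, N9, C4 and C3, with no formal charge on its nitrogens. In that ring, N1 bears the ester group, C3 the difluoromethyl group and C4 the methyl group.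

Counted from the complex of the two partners: electronic energies, gas phase, geometries from B3LYP-D3(BJ)/def2-SVP throughout. -2.5 kcal/mol: by so much this step's barrier moves from M06-2X/def2-TZVP, 27.9 kcal/mol, to ωB97M-V/def2-TZVP, 25.4 kcal/mol. Eight of ten of the 34 steps of its class computed alike show a move between -2.7 kcal/mol and -1.9 kcal/mol, with a median of -2.3 kcal/mol: this step lies inside that span. A next step of this class computed alike: its barrier at M06-2X/def2-TZVP plus the class's median, give or take 0.4 kcal/mol, is what to expect at ωB97M-V/def2-TZVP: it held in eight of ten or more of these steps. This step's own barriers, 27.9 kcal/mol at M06-2X/def2-TZVP and 25.4 kcal/mol at ωB97M-V/def2-TZVP, differ by 2.5 kcal/mol; adding the median gives 25.6 kcal/mol and leaves 0.2 kcal/mol: within the allowance. None of the 34 steps counted is this step.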